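Two new bonds have to be made in `CC[N+:3](=[CH2:9])[O-:2].CCC/[CH:5]=[CH:1]\C>>CCC[C@@H:5]1[CH2:9][N:3](CC)[O:2][C@@H:1]1C`: C9-C5 forms and O2-C1 forms. Nothing has to be broken outright. C9-N3 drops to a single bond, and C5-C1 drops to a single bond. On the left of the scheme, the methylene carbon C9 is bonded to the positively charged N3, which also carries the ethyl group and the negatively charged O2. On the alkene, C5 carries the propyl chain and C1 carries the methyl group, and the two groups are drawn cis. The product is a five-membered ring of C9, N3, O2, C1 and C5, with the ethyl group still on N3. The transition state on this path is the exo one, with the methyl group as the reference.

The step drawn here, read from left to right, is a 1,3-dipolar cycloaddition of a nitrone to an alkene.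

Anyone deciding whether to set this up wants to know how high the barrier is. Counted from where? And does the figure stay the same when the energy of the same structures is worked out at another level?

Before any figure, the ground rules: unless something else is named, barriers are counted from the separated molecules and given in electronic energy, in the gas phase, at ωB97M-V/def2-TZVP//B3LYP-D3(BJ)/def2-SVP. On those terms the step has a 13.4 kcal/mol barrier at ωB97M-V/def2-TZVP//B3LYP-D3(BJ)/def2-SVP in the gas phase, in electronic energy, above the separated molecules.

A barrier is a difference, though, and a difference depends on where the count begins. Two partners can start apart, or they can start as the complex they form, the minimum at the reactant end of the path. From that complex the same saddle point has a 17.4 kcal/mol barrier at ωB97M-V/def2-TZVP//B3LYP-D3(BJ)/def2-SVP in the gas phase, in electronic energy, above the complex of the two partners.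

The next thing to pin down is the distance between the two zeros, taken at the level that produced the geometries. There, counted from the complex of the two partners the barrier in electronic energy at B3LYP-D3(BJ)/def2-SVP in the gas phase is 5.4 kcal/mol higher than counted from the separated molecules. One caution: in a basis of this size each partner borrows the other's basis functions once the two are close, which lowers the complex and the transition state by a few kcal/mol against the separated molecules (basis-set superposition).

Now keep the structures fixed and change only the way their energy is worked out, much like running one sample on several instruments. Level after level on the same structures (the saddle point and the minima on both sides, from B3LYP-D3(BJ)/def2-SVP), the barrier in electronic energy above the separated molecules in the gas phase reads 8.7 kcal/mol at B3LYP-D3(BJ)/def2-SVP, 13.2 kcal/mol at B3LYP-D3(BJ)/def2-TZVP, 13.4 kcal/mol at ωB97X-D/6-311+G(d,p), 15.1 kcal/mol at ωB97X-D/def2-TZVP and 13.4 kcal/mol at ωB97M-V/def2-TZVP. Each of these can be held against the geometry's own level, one at a time. With B3LYP-D3(BJ)/def2-SVP as the reference, B3LYP-D3(BJ)/def2-TZVP//B3LYP-D3(BJ)/def2-SVP gives a barrier, counted from the separated molecules, that is 4.5 kcal/mol higher, in electronic energy in the gas phase. Next, with B3LYP-D3(BJ)/def2-SVP as the reference, ωB97X-D/6-311+G(d,p)//B3LYP-D3(BJ)/def2-SVP gives a barrier, counted from the separated molecules, that is 4.7 kcal/mol higher, in electronic energy in the gas phase. Then, with B3LYP-D3(BJ)/def2-SVP as the reference, ωB97X-D/def2-TZVP//B3LYP-D3(BJ)/def2-SVP gives a barrier, counted from the separated molecules, that is 6.4 kcal/mol higher, in electronic energy in the gas phase.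

That leaves the far end of the path, the closed ring itself. The step has a -24.3 kcal/mol reaction energy at B3LYP-D3(BJ)/def2-SVP in the gas phase, in electronic energy, between the minima at the two ends of the path. It also has a -29.6 kcal/mol reaction energy at ωB97M-V/def2-TZVP//B3LYP-D3(BJ)/def2-SVP in the gas phase, in electronic energy, between the minima at the two ends of the path.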